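Seeing `[H]/N=[CH:6]/[N:3](C)/[C:4](O)=[C:7](/C)O` beside `[H]/N=[CH:6]/[C:7](C)(O)/[C:4](O)=[N:3]\C`, the forecaster thought of a group that wanders from a nitrogen to a carbon. As drawn, C6 carries the imine nitrogen and is bonded to N3. N3 bears a methyl group and is bonded to C4, and C4 is doubly bonded to C7. Each of C4 and C7 holds a hydroxyl group. In the product C6 is attached to C7.

What has to happen to the bonds? The new bond C7-C6 forms and N3-C6 breaks. N3-C4 rises to a double bond, and C4-C7 drops to a single bond. The reacting atoms N3, C4, C7 and C6 form a ring of four atoms at the transition state.

How costly should such a shift be? The forecaster reasoned that a migration across so small a ring would be awkward in its geometry and in its orbitals. It reasoned that no further unsaturated group could relay the shift through a wider ring. The forecaster argued that the hydroxyl groups and the methyl group on the nitrogen would support a separation of charge at the saddle point, so the cost should come below that of a purely pericyclic shift. The forecaster thought that the missing solvent would leave that separation of charge unsupported, and it expected the cost to stay large on that account.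

Where should the saddle point lie? The forecaster pictured the old bond stretched while the new one would still be long, since it thought that a bond to a quaternary carbon would form late. It expected the migrating carbon to stand over the middle of the chain, and it concluded that the transition state would be balanced between the two ends.

Now the geometry. The bond to be given up starts with an N3-C6 distance of 1.37 Å at the reactant end of the path, and the optimised saddle point has an N3-C6 distance of 1.95 Å at the transition state. On this length, the forecast of 1.90 Å for N3-C6 is 0.05 Å shorter than the calculated value and counts as a hit.

The other side of the ring comes next. The same structure shows a C7-C6 distance of 2.34 Å, against a C7-C6 distance of 1.53 Å at the product end of the path. The blind forecast of 2.10 Å for C7-C6 at the transition state is 0.24 Å shorter than the calculated value.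

How high is the climb? For the energies, barriers are counted from the minimum at the reactant end of the path; unless something else is named they are given in electronic energy, in the gas phase, at ωB97M-V/def2-TZVP//B3LYP-D3(BJ)/def2-SVP. The calculation gives a 79.3 kcal/mol barrier in electronic energy above the minimum at the reactant end of the path at ωB97M-V/def2-TZVP//B3LYP-D3(BJ)/def2-SVP in the gas phase. As for its height, the blind forecast of 38.0 kcal/mol for the barrier in electronic energy above the minimum at the reactant end of the path at ωB97M-V/def2-TZVP//B3LYP-D3(BJ)/def2-SVP in the gas phase lies 41.3 kcal/mol under the calculated value.

How far have the two bonds come? Here the bond orders are of Wiberg's kind, in the IAO basis and the charges are IAO charges, at B3LYP-D3(BJ)/def2-SVP. In these terms N3-C6 has covered 70% of the way to its product bond order at the transition state, while C7-C6 has covered 13% of the way to its product bond order. In the calculation on average the two forming and breaking bonds stand at 42% of their change in bond order. Concerning the place of the saddle point on the path: the blind forecast that the transition state would be central holds: this is a central transition state.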